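In `N[CH:7](N)[NH:8][N:2]=[CH2:3]`, C7 is a saturated carbon that carries two amino groups, the hydrogen H7 and the nitrogen N8. N8 bears a hydrogen of its own and is joined to N2, and N2 is double-bonded to the terminal methylene carbon C3. The chain C7, N8, N2, C3 thus links the carbon that holds H7 to the carbon at the open end of the double bond.

What has to change to reach `N[C-:7](N)/[NH+:8]=[N:2]\[CH3:3]`? In the product the former H7 sits on C3, which has become a methyl carbon. The bond C7-H7 breaks and the bond C3-H7 forms. As drawn, C7 is left with a negative formal charge and N8 takes a positive one, and the double bond now stands between N8 and N2. The whole step is `N[CH:7](N)[NH:8][N:2]=[CH2:3]>>N[C-:7](N)/[NH+:8]=[N:2]\[CH3:3]`.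

Which atoms take part at the saddle point? H7 passes from C7 to C3 while the chain stays connected, so the reacting atoms C7, N8, N2, C3 and H7 form a ring of five atoms at the saddle point.

How high is the climb for this hydrogen shift, and between which points is it counted? The convention comes before any number: the level is B3LYP-D3(BJ)/def2-SVP in the gas phase and the energies are given in electronic energy, unless something else is named; a barrier is counted from the minimum at the reactant end of the path.

What does the barrier come to at the geometry's own level, and what at the other three levels? The calculation gives this answer: with the saddle point and the minima on both sides kept as optimised at B3LYP-D3(BJ)/def2-SVP, the barrier in electronic energy above the minimum at the reactant end of the path in the gas phase comes to 39.4 kcal/mol at B3LYP-D3(BJ)/def2-SVP, 39.9 kcal/mol at B3LYP/def2-SVP, 44.8 kcal/mol at M06-2X/def2-TZVP and 43.6 kcal/mol at ωB97M-V/def2-TZVP.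

What does the dispersion term do to this number? According to the calculation, at B3LYP-D3(BJ)/def2-SVP, in electronic energy, the D3(BJ) dispersion term moves the barrier, counted from the minimum at the reactant end of the path, by 0.5 kcal/mol, which counts as about the same.

How does the barrier move on going to the next level in the series? By the calculation, in electronic energy in the gas phase, the change from B3LYP-D3(BJ)/def2-SVP to M06-2X/def2-TZVP//B3LYP-D3(BJ)/def2-SVP raises the barrier, counted from the minimum at the reactant end of the path, by 5.4 kcal/mol. For the product side the calculation gives a reaction energy of 20.2 kcal/mol in electronic energy between the minima at the two ends of the path at B3LYP-D3(BJ)/def2-SVP in the gas phase. The single points on the same structures give a reaction energy of 23.8 kcal/mol in electronic energy between the minima at the two ends of the path at M06-2X/def2-TZVP//B3LYP-D3(BJ)/def2-SVP in the gas phase.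

And the remaining level? Here the calculation gives a reaction energy of 24.9 kcal/mol in electronic energy between the minima at the two ends of the path at ωB97M-V/def2-TZVP//B3LYP-D3(BJ)/def2-SVP in the gas phase. As for the barrier, in electronic energy in the gas phase, the change from B3LYP-D3(BJ)/def2-SVP to ωB97M-V/def2-TZVP//B3LYP-D3(BJ)/def2-SVP raises the barrier, counted from the minimum at the reactant end of the path, by 4.1 kcal/mol.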